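Student: When these two molecules join into a ring, where along the way is the top of the hill, and do the two new bonds close as a pair?

Tutor: Start with what is drawn. The whole change is `CC[C:5]#[N+:9][CH2-:8].CC(=O)[C:1]#[CH:2]>>CC[C:5]1=[N:9][CH2:8][C:1](C(C)=O)=[CH:2]1`. One reactant is `CC[C:5]#[N+:9][CH2-:8]`. Its reacting atoms stand in a row, C5, N9 and C8. C5 carries an ethyl group and is drawn with a triple bond to N9, which bears the formal positive charge. C8 is a methylene end with the formal negative charge. The other reactant is `CC(=O)[C:1]#[CH:2]`. Here C1 and C2 are joined by a triple bond. C1 carries the acetyl group, and C2 has only a hydrogen.

Now compare with the product, `CC[C:5]1=[N:9][CH2:8][C:1](C(C)=O)=[CH:2]1`. It holds a five-membered ring. C5-C2 forms, and C8-C1 forms. That puts the ethyl-bearing carbon on the unsubstituted end of the alkyne, and the methylene end on the carbon with the acetyl group. C2-C1 and C5-N9 each drop to a double bond in the drawing.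

This leaves the things that the drawing cannot tell. Where on the path does the transition state lie? How high is it? Does one of the new bonds run ahead of the other?

Two conventions are needed for the walk along the path. On the bonds, by bond order is meant the Wiberg bond order in the IAO basis, by charge the IAO charge. On the energies, energies are given in electronic energy at B3LYP-D3(BJ)/def2-SVP in the gas phase, unless something else is named, and a barrier is counted from the complex of the two partners.

Look at the region of the top, and there at the two gaps that have to close. The calculation finds that at 25% of the stretch of the path in which the bonds change the electronic energy at B3LYP-D3(BJ)/def2-SVP in the gas phase is 3.7 kcal/mol above the complex of the two partners, with C5-C2 at 2.35 Å (bond order 0.23), C8-C1 at 2.81 Å (0.10). As for the position of the saddle point, the transition state lies at 24% of the stretch of the path in which the bonds change. The climb itself comes out as a barrier in electronic energy above the complex of the two partners at B3LYP-D3(BJ)/def2-SVP in the gas phase that comes to 3.7 kcal/mol. A single-point energy on the same geometries yields a barrier in electronic energy above the complex of the two partners at ωB97M-V/def2-TZVP//B3LYP-D3(BJ)/def2-SVP in the gas phase that comes to 5.5 kcal/mol.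

Student: And on the other side of the top?

Tutor: Go to the product end of the stretch and look at the same two contacts again, now as ring bonds. In the computed path, at 99% of the stretch of the path in which the bonds change the electronic energy at B3LYP-D3(BJ)/def2-SVP in the gas phase is 72.8 kcal/mol below the complex of the two partners, with C5-C2 at 1.52 Å (bond order 1.06), C8-C1 at 1.57 Å (0.95). Set the two points side by side and read for yourself what has become of each distance and each bond order.

That leaves your question on the pairing of the two closures. It is answered by following each bond order along the whole path, and the finding is that along the path C8-C1 lags behind C5-C2.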